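`N/[N:2]=[CH:9]/[CH2:6][CH:7]=O`

What does an amino group on C9 do to the step that moves C7 from C6 over to N2?

Start with what stays the same in both reactions. Each molecule has a chain running from N2 through C9 and C6 to the carbonyl carbon C7, and N2 carries an amino group of its own in both. The step is also the same: C7-N2 forms and C6-C7 breaks, while C6-C9 rises to a double bond and C9-N2 drops to a single bond. At the transition state the reacting atoms form a ring of four atoms. Written out, the parent step is `N/[N:2]=[CH:9]/[CH2:6][CH:7]=O>>N[N:2]([CH:7]=O)[CH:9]=[CH2:6]` and its partner is `N/[N:2]=[C:9](\N)[CH2:6][CH:7]=O>>N[N:2]([CH:7]=O)[C:9](N)=[CH2:6]`.

Now the one change. The hydrogen member, `N/[N:2]=[CH:9]/[CH2:6][CH:7]=O`, has a hydrogen on C9, and the amino member, `N/[N:2]=[C:9](\N)[CH2:6][CH:7]=O`, has an amino group there. C9 is a reacting atom: it belongs to neither the forming bond nor the breaking one, yet both of its bonds in the chain change order, and its neighbours N2 and C6 each stand at one end of those two bonds. That leaves some open questions. How high is each barrier? What happens at N2 and C6? Where does the step end?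

For the energies, unless something else is named, an energy here is an electronic energy at ωB97M-V/def2-TZVP on geometries from B3LYP-D3(BJ)/def2-SVP in the gas phase, and a barrier is counted from the minimum at the reactant end of the path. Across the pair, going from the hydrogen member to the amino member lowers the barrier in electronic energy above the minimum at the reactant end of the path at ωB97M-V/def2-TZVP//B3LYP-D3(BJ)/def2-SVP in the gas phase by 8.6 kcal/mol, from 45.1 kcal/mol to 36.5 kcal/mol.

Next come the transition states, and for these, the charges are IAO charges and the bond orders are of Wiberg's kind, in the IAO basis, at B3LYP-D3(BJ)/def2-SVP. N2 is bonded directly to C9. The bond to take up next is the one forming at N2, so how long is it in each member? In the optimised structures, C7-N2 at the transition state of the amino member, 1.55 Å, is shorter than that bond at the transition state of the hydrogen member, 1.59 Å. Turning to the breaking bond at the other end of C7, the two members are about the same in the C6-C7 distance and the charge on C7, all at the transition state.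

Which of the two bonds has come further within each member? Here, at the transition state of the hydrogen member, C6-C7 is less advanced than C7-N2, and at the transition state of the amino member, C6-C7 is less advanced than C7-N2. Along the path, the transition state is central in both members. And where does the step end? Computed for the two ends, the reaction energy in electronic energy between the minima at the two ends of the path at ωB97M-V/def2-TZVP//B3LYP-D3(BJ)/def2-SVP in the gas phase for the hydrogen member, -6.2 kcal/mol, is lower than that for the amino member, -1.3 kcal/mol.

That leaves the charges on the two neighbours of C9. At N2, the charge on N2 at the transition state of the amino member, -0.09 e, is more negative than that at the transition state of the hydrogen member, 0.00 e. At C6, the charge on C6 at the transition state of the hydrogen member, -0.39 e, is more positive than that at the transition state of the amino member, -0.45 e.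

Does the charge on C6 go along with the barrier in this pair?

In this pair the lower barrier in electronic energy above the minimum at the reactant end of the path at ωB97M-V/def2-TZVP//B3LYP-D3(BJ)/def2-SVP in the gas phase goes with the more negative charge on C6 at the transition state.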